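The bonds to be made and broken are read between the labelled atoms of `CC1=C(C=O)[C@H:2]2[N:6]=[N:5][C@:7]1(C)[N:1]=[N:8]2>>Cc1c(C=O)[cH:2][n:6][n:5][c:7]1C.[N:8]#[N:1]`.

The step drawn here, read from left to right, is a retro-Diels-Alder loss of dinitrogen from the bicyclic adduct of an azine and an alkyne.

Which bonds are gone on the product side? C7-N1 and N8-C2 break, and each is drawn as a single bond in the reactant.

Which bonds are new? No two atoms that stand apart in the reactant are joined in the products. The change lies between atoms that are bonded on both sides. N1-N8, drawn double, rises to a triple bond. C7-N5 and C2-N6, drawn single, gain double-bond character in the product ring. N6-N5, drawn double, drops to a single bond in the alternating drawing that puts the double bonds at C7-N5 and C2-N6.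

What is the molecule on the left? It is a bicycle with C2 and C7 as bridgeheads. Three two-atom bridges span them: N6-N5, N1-N8 and a carbon-carbon double bond.

What stands on the right? There are two molecules: dinitrogen, made of N1 and N8, and a pyridazine, whose six-membered ring holds C2, N6, N5, C7 and the two unlabelled ring carbons.

What sits at the reacting carbons? C2 bears a hydrogen and C7 a methyl group. The ring carbon joined to C2 carries the formyl group, and the ring carbon joined to C7 carries a second methyl group.

Throughout this class one molecule becomes two; the geometries, the harmonic frequencies and the energies all come from one level, B3LYP-D3(BJ)/def2-SVP in the gas phase; both reaction energies are taken between the separate, relaxed molecules of the two sides, the reactant side's energy being taken off the product side's.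

This step's reaction energy: -55.3 kcal/mol in electronic energy, -57.8 kcal/mol with zero-point energy; the correction is -2.5 kcal/mol.

Zero-point energy is what vibrations hold even at absolute zero, and the correction is its change from the reactant side to the product side; where one molecule splits, some of its vibrations turn into translation and rotation of the two parts, which takes from the product side's zero-point energy.

Across all classes, over 8,900 computed steps in which one molecule becomes two (none larger than 27 non-hydrogen atoms), the middle one of the corrections is -3.7 kcal/mol; four in five stay between -5.0 kcal/mol and -2.4 kcal/mol; for any such step of a class not counted here the rule by the count of molecules says: take 3.7 kcal/mol off its electronic reaction energy; margin 1.3 kcal/mol.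

In this one class 54 steps are counted: median correction -2.4 kcal/mol, four fifths of them between -2.5 kcal/mol and -2.2 kcal/mol; the step told here stands at the lower end of that range.

With the class known, take 2.4 kcal/mol off a further step's electronic reaction energy to get the one with zero-point energy, with a margin of 0.2 kcal/mol (how far that range reaches from its median: at least four in five of the counted steps stay within that margin); neither margin says how accurate a reaction energy is at this level: each measures the spread of the correction.

This step by the count of molecules: -59.0 kcal/mol, against -57.8 kcal/mol from the calculation, a gap of 1.2 kcal/mol, inside the count's margin of 1.3 kcal/mol.

The class's rule, worked likewise: -55.3 kcal/mol less 2.4 kcal/mol gives -57.7 kcal/mol, and that lies 0.1 kcal/mol from the computed -57.8 kcal/mol, inside the class's margin of 0.2 kcal/mol; here the class's rule comes nearer.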